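In `[N-:8]=[N+:5]=[O:6].CC(C)[C:3](C)=[CH2:9]>>CC(C)[C@@:3]1(C)[N:8]=[N:5][O:6][CH2:9]1`, the alkene carbon C3 carries a methyl group and an isopropyl group, while C9 is a methylene end with two hydrogens. In the three-atom partner, the terminal nitrogen N8 and the oxygen O6 flank the central nitrogen N5, which bears the positive formal charge; N8 bears the negative one. The bonds that must form are O6-C9 and N8-C3, so the nitrogen end goes to the substituted carbon and the oxygen end to the methylene end. C9-C3 drops to a single bond, as does O6-N5, and the product is a five-membered ring of C3, N8, N5, O6 and C9. The step drawn here, read from left to right, is a 1,3-dipolar cycloaddition of nitrous oxide to an alkene.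

From the structures one would expect nitrous oxide to be a reluctant partner. The forecaster reasoned that its end atoms would hold their electrons tightly. Bending it toward the geometry of the transition state was expected to cost a great deal. The two alkyl groups on C3 should raise the frontier orbital of the alkene and help the addition somewhat. The forecaster judged that placing N8 on C3 would roughly cancel that help, since the better orbital match would put nitrogen on C9. It expected a barrier a little above that of the parent alkene. For the whole step, the forecaster reasoned that two sigma bonds in place of two pi bonds would be a net gain. It expected a loss of stabilisation in nitrous oxide to trim that gain. A nitrogen-nitrogen double bond next to an oxygen should be a weak arrangement in the ring. The step should therefore run downhill.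

The setting, unless another is named: electronic energy, ωB97M-V/def2-TZVP//B3LYP-D3(BJ)/def2-SVP, the gas phase, with a barrier measured from the separated molecules. The calculation gives a 30.3 kcal/mol barrier above the separated molecules, in electronic energy at ωB97M-V/def2-TZVP//B3LYP-D3(BJ)/def2-SVP in the gas phase. The blind forecast of 33.0 kcal/mol for the barrier in electronic energy above the separated molecules at ωB97M-V/def2-TZVP//B3LYP-D3(BJ)/def2-SVP in the gas phase turned out 2.7 kcal/mol too high.

Zero-point energy is the next term to include, and it brings a 31.4 kcal/mol barrier above the separated molecules, in electronic energy with zero-point energy at ωB97M-V/def2-TZVP//B3LYP-D3(BJ)/def2-SVP in the gas phase. Thermal corrections then lead to a 30.5 kcal/mol barrier above the separated molecules, in enthalpy at ωB97M-V/def2-TZVP//B3LYP-D3(BJ)/def2-SVP in the gas phase. Going from electronic energy to enthalpy at B3LYP-D3(BJ)/def2-SVP in the gas phase moves the barrier, counted from the separated molecules, by 0.2 kcal/mol: the two values count as about the same.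

The free energy of activation is the difference in Gibbs free energy between the saddle point and the separated molecules in their standard state, the quantity that transition-state theory places in the exponent of a rate constant. The harmonic treatment yields a 43.0 kcal/mol barrier above the separated molecules, in free energy (harmonic, 1 atm) at ωB97M-V/def2-TZVP//B3LYP-D3(BJ)/def2-SVP in the gas phase. Going from electronic energy to free energy (harmonic, 1 atm) at B3LYP-D3(BJ)/def2-SVP in the gas phase raises the barrier, counted from the separated molecules, by 12.7 kcal/mol. The low-mode treatment brings a 42.8 kcal/mol barrier above the separated molecules, in free energy (low modes after Grimme, 1 atm) at ωB97M-V/def2-TZVP//B3LYP-D3(BJ)/def2-SVP in the gas phase. A change of standard state leads to a 41.1 kcal/mol barrier above the separated molecules, in free energy (harmonic, 1 M) at ωB97M-V/def2-TZVP//B3LYP-D3(BJ)/def2-SVP in the gas phase. The low-mode treatment at that standard state leaves a 41.0 kcal/mol barrier above the separated molecules, in free energy (low modes after Grimme, 1 M) at ωB97M-V/def2-TZVP//B3LYP-D3(BJ)/def2-SVP in the gas phase.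

The step leads to a reaction energy of -10.4 kcal/mol between the minima at the two ends of the path, in electronic energy at ωB97M-V/def2-TZVP//B3LYP-D3(BJ)/def2-SVP in the gas phase. The geometry method shows a reaction energy of -4.5 kcal/mol between the minima at the two ends of the path, in electronic energy at B3LYP-D3(BJ)/def2-SVP in the gas phase. The separated molecules show a reaction energy of -13.1 kcal/mol between the separate, relaxed molecules of the two sides, in electronic energy at ωB97M-V/def2-TZVP//B3LYP-D3(BJ)/def2-SVP in the gas phase. The blind forecast of -12.0 kcal/mol for the reaction energy in electronic energy between the separate, relaxed molecules of the two sides at ωB97M-V/def2-TZVP//B3LYP-D3(BJ)/def2-SVP in the gas phase turned out 1.1 kcal/mol too high, which counts as a hit.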